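Notes to self on `C=C1C[CH2:7]C1.N=[C:4]=[NH:1]>>[H]/N=[C:4](/[NH2:1])[CH:7]1CC(=C)C1`. What the drawing shows: C7 is a ring carbon of a four-membered carbocycle, `C=C1C[CH2:7]C1`. It carries H7 and has a ring methylene group on either side. The exocyclic methylene group hangs on the ring carbon opposite C7. The partner is `N=[C:4]=[NH:1]`, in which C4 is the middle carbon, doubly bonded to a nitrogen on each side, and N1 is one of those nitrogens. In the product `[H]/N=[C:4](/[NH2:1])[CH:7]1CC(=C)C1` the new bond C7-C4 forms, the new bond N1-H7 forms, C7-H7 breaks, and C4-N1 drops to a single bond. The other nitrogen keeps its double bond to C4 as drawn.

What would one expect from the structures alone? The forecaster reasoned that H7 is not allylic and would get no help from the alkene when its bond to C7 weakens. It thought that the small ring would make that bond somewhat harder to stretch. The forecaster judged the middle carbon to be electron poor, and it thought the lone pair on nitrogen would be ready to catch the hydrogen. The forecaster argued that the four-centre arrangement should force the hydrogen into a strongly bent position, and it expected this penalty to outweigh the rest and make the barrier high. For the geometry, it reasoned that the light hydrogen would be further along at the saddle point, with the carbon-carbon contact expected to remain long.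

The RGD1 data set gives the saddle point and the energies: electronic energies at B3LYP-D3/TZVP in the gas phase, each side as the set optimised it, each molecule on its own. Ours, on the set's geometries, are the bond orders (Wiberg, IAO basis) and the IAO charges, at B3LYP-D3(BJ)/def2-SVP. The set assigned the saddle point to this reaction with a trained classifier, and it reports no path followed from it at a DFT level.

The reacting atoms C7, H7, N1 and C4 form a ring of four atoms at the saddle point, and the optimised structure has 1.95 Å for C7-C4 and 1.34 Å for N1-H7 and 1.33 Å for C7-H7 at the transition state. On the carbon-carbon contact: the forecast of 2.10 Å for C7-C4 came out 0.15 Å too long, which counts as a hit. The forecast of 1.35 Å for N1-H7 came out 0.01 Å too long, which counts as a hit.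

How far has each bond come? In shares of the change: C7-C4 stands at 45% of its change in bond order, and N1-H7 stands at 38% of its change in bond order. For the breaking bond, C7-H7 stands at 63% of its change in bond order. Turning to the two forming bonds side by side: the blind forecast that N1-H7 would be further along than C7-C4 at the transition state has the numbers leaning against it: the shares of the change in bond order put C7-C4 ahead, though the lead is not wide enough on every measure for a firm call. Over all three, the three forming and breaking bonds have made 49% of their change in bond order on average at the transition state, and this is a central transition state.

How high is it? The calculation gives a barrier of 73.6 kcal/mol above the separate reactants. As for the height, the blind forecast of 58.0 kcal/mol for the barrier came out 15.6 kcal/mol too low. The two sides compare with a -18.7 kcal/mol reaction energy. The way back then faces a 92.3 kcal/mol reverse barrier above the product.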